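`CCC[C:3](/[CH:8]=[N:9]/C)=[N+:7]=[N-:5]`

A propyl chain sits on C3, a single hydrogen on C8 and a methyl group on N9 in the step as drawn: `CCC[C:3](/[CH:8]=[N:9]/C)=[N+:7]=[N-:5]>>CCC[c:3]1[cH:8][n:9](C)[n:5][n:7]1`. The step drawn here, read from left to right, is a ring closure of an alpha-diazoimine to a 1,2,3-triazole.

The reactant is an open chain. C3 is the diazo carbon: it is double-bonded to N7, which carries the formal plus charge, and N7 is double-bonded to the end nitrogen N5, which carries the formal minus charge. C3 is also joined by a single bond to C8, and C8 is double-bonded to the imine nitrogen N9. The product is a neutral five-membered ring of two carbons and three nitrogens. The one new bond is N9-N5, which joins the end nitrogen of the diazo group to the imine nitrogen and closes the ring. No bond is gone. As drawn, C8-C3 rises to a double bond, and N9-C8 and C3-N7 each drop to a single bond. The formal charges on N7 and N5 are absent from the product.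

All energies are electronic energies in the gas phase; the geometries come from B3LYP-D3(BJ)/def2-SVP and stay the same at both levels; reaction energies are differences between the reactant and the product, each at its lowest located minimum. This step's reaction energy reads -25.2 kcal/mol at M06-2X/def2-TZVP and -27.9 kcal/mol at ωB97M-V/def2-TZVP, a shift of -2.7 kcal/mol. Within the class, over 92 counted steps, the same change of level shifts the reaction energy by -2.4 kcal/mol in the median, by -2.9 kcal/mol to -1.8 kcal/mol in eight of ten; among those counted, this step lies inside that span. On a further step of the class, take 2.4 kcal/mol off the value at M06-2X/def2-TZVP, and the result estimates that step's reaction energy at ωB97M-V/def2-TZVP, allowing 0.6 kcal/mol (how far that span reaches from its median); what the margin covers is the shift's spread among the counted steps, not the error of either level. Applied to this step, the rule turns -25.2 kcal/mol into -27.6 kcal/mol (less 2.4 kcal/mol); the value computed at ωB97M-V/def2-TZVP is -27.9 kcal/mol; the difference, 0.3 kcal/mol, is inside the margin.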